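What the forecaster could see was a drawn step with its changing bonds, its level and its medium, and what it could not see was any number of the calculation. The step is `C[NH:3]C(O)CO.[N:6]#[N:2]>>C[N:3](C(O)CO)/[N:6]=[N:2]\[H]`. Partner A is `C[NH:3]C(O)CO`, which bears N3 and H3, and partner B is `[N:6]#[N:2]`, which bears N2 and N6.

N3 carries a methyl group, H3 and a carbon bearing a hydroxyl group and a hydroxymethyl group. In partner B, N6 and N2 are joined by a triple bond. In the product N3 is bonded to N6, the former H3 is bonded to N2, and N6-N2 is drawn as a double bond. So the N3-H3 bond breaks, and N3-N6 and N2-H3 form in the same step.

The forecaster pictured a single transition state with a ring of four atoms. It reasoned that H3 would have to pass sideways from N3 to N2. The forecaster reasoned that nothing in these structures would activate the triple bond of partner B. It judged that the product would store much of the energy of that lost triple bond, and it concluded that the step would be markedly uphill. The forecaster concluded that the barrier should be set by that uphill character. The new N3-N6 bond should already be largely formed, and H3 should already be on its way to N2. The forecaster concluded that the transition state should be late. It expected a definite figure for the barrier and for each of these two lengths.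

The energies come first. The level is ωB97M-V/def2-TZVP//B3LYP-D3(BJ)/def2-SVP in the gas phase and the energies are given in electronic energy, unless something else is named; a barrier is counted from the complex of the two partners. The step has a reaction energy in electronic energy between the minima at the two ends of the path at ωB97M-V/def2-TZVP//B3LYP-D3(BJ)/def2-SVP in the gas phase that comes to 58.4 kcal/mol. How is the climb shared between the two partners at the transition state? The electronic distortion energy of partner B at B3LYP-D3(BJ)/def2-SVP in the gas phase, 7.0 kcal/mol, is smaller than that of partner A, 71.3 kcal/mol. The 71.3 kcal/mol of electronic energy to distort partner A, the 7.0 kcal/mol of electronic energy to distort partner B and the electronic interaction energy of 9.1 kcal/mol between them add up to the barrier of 87.4 kcal/mol in electronic energy above the separated molecules at B3LYP-D3(BJ)/def2-SVP in the gas phase. For the height itself, the calculation arrives at a barrier in electronic energy above the complex of the two partners at ωB97M-V/def2-TZVP//B3LYP-D3(BJ)/def2-SVP in the gas phase that comes to 99.3 kcal/mol. The blind forecast of 70.0 kcal/mol for the barrier in electronic energy above the complex of the two partners at ωB97M-V/def2-TZVP//B3LYP-D3(BJ)/def2-SVP in the gas phase lies 29.3 kcal/mol under the calculated value.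

The geometry of the saddle point is the next question, beginning with the hydrogen in transfer. The optimised structure has N2-H3 at 1.18 Å at the transition state, set against N2-H3 at 1.04 Å at the product end of the path. The blind forecast of 1.35 Å for N2-H3 at the transition state is 0.17 Å longer than the calculated value. For the link between the partners, the same structure has N3-N6 at 1.97 Å, set against N3-N6 at 1.35 Å at the product end of the path. The blind forecast of 1.68 Å for N3-N6 at the transition state is 0.29 Å shorter than the calculated value. Of the bond that breaks, the path shows N3-H3 at 1.02 Å at the reactant end of the path and then N3-H3 at 1.59 Å at the transition state.

A further question is how electrons are shared between the partners. The frontier orbitals of interest are the HOMO of partner A at -6.2 eV at B3LYP-D3(BJ)/def2-SVP and the LUMO of partner B at -0.7 eV at B3LYP-D3(BJ)/def2-SVP. The gap from the HOMO of partner B to the LUMO of partner A at B3LYP-D3(BJ)/def2-SVP, 12.8 eV, is larger than the gap from the HOMO of partner A to the LUMO of partner B at B3LYP-D3(BJ)/def2-SVP, 5.5 eV. By bond order is meant the Wiberg bond order in the IAO basis, by charge the IAO charge, at B3LYP-D3(BJ)/def2-SVP. Between the partners, partner A has given up 0.16 e of charge at the transition state, and partner B has taken up 0.16 e of charge at the transition state.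

The saddle point can also be read bond by bond. It carries a bond order of 0.58 for N2-H3 at the transition state, a bond order of 0.59 for N3-N6 and a bond order of 0.32 for N3-H3, and the bond within partner B has a bond order of 2.33 for N6-N2. Relative to the ends of the path, N2-H3 stands at 64% of its change in bond order, N3-N6 stands at 50% of its change in bond order and N3-H3 stands at 66% of its change in bond order. On average the three forming and breaking bonds stand at 60% of their change in bond order. Of the two bonds to the hydrogen, along the path N3-H3 and N2-H3 change together, and at the transition state, N3-H3 and N2-H3 are about equally far along. As for the course of the reaction, the path runs in two stages through a single transition state, with no minimum between them. The blind forecast that the transition state would be late does not hold: the transition state is central.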